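Drawn out, the 1,3-dioxolan-2-yl member is `Cl[C:3]1=[CH:2][CH:9]=[CH:8]C1.C1COC([CH:1]=[O:6])O1>>Cl[C@@:3]12C[C@@H:8]([CH:9]=[CH:2]1)[O:6][C@@H:1]2C1OCCO1`, and the oxazol-2-yl member is `Cl[C:3]1=[CH:2][CH:9]=[CH:8]C1.c1coc([CH:1]=[O:6])n1>>Cl[C@:3]12C[C@H:8]([CH:9]=[CH:2]1)[O:6][C@H:1]2c1ncco1`. The diene is the same in both: `Cl[C:3]1=[CH:2][CH:9]=[CH:8]C1` is a five-membered ring with a chlorine on C3, a hydrogen on C8, and one methylene carbon joining C3 to C8. The aldehyde carbon C1 bears a hydrogen, the oxygen O6 and the group that varies. In `C1COC([CH:1]=[O:6])O1` that group is a saturated five-membered ring whose carbon bonded to C1 sits between two oxygen atoms. In `c1coc([CH:1]=[O:6])n1` it is a five-membered ring whose carbon bonded to C1 sits between a ring oxygen and a ring nitrogen. The one change therefore stands directly on a reacting atom, on C1, which gains a bond to the chlorine-bearing C3.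

Two bonds form, C3-C1 and C8-O6. C2-C9 rises to a double bond, while C3-C2, C9-C8 and C1-O6 each drop to a single bond. Both transition states are exo, with the reacting atoms in a ring of six atoms.

The forecaster reasoned that the 1,3-dioxolan-2-yl group would have no pi system to share with the carbonyl and would leave an ordinary alkyl aldehyde. The oxazol-2-yl ring should be conjugated with the carbonyl, should draw density from it and should lower its empty orbital. The forecaster expected that ring to delocalize any negative character developing at C1 or O6. The forecaster expected the lower barrier on the oxazol-2-yl member; it guessed a size for the gap as well.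

Unless the sentence names something else, read every energy as electronic energy at ωB97M-V/def2-TZVP on geometries from B3LYP-D3(BJ)/def2-SVP in the gas phase and every barrier as measured from the separated molecules. The blind forecast that the oxazol-2-yl member would have the lower barrier does not hold: the barrier in electronic energy above the separated molecules at ωB97M-V/def2-TZVP//B3LYP-D3(BJ)/def2-SVP in the gas phase for the 1,3-dioxolan-2-yl member, 16.0 kcal/mol, is lower than that for the oxazol-2-yl member, 18.5 kcal/mol. On the size of the gap, the blind forecast of 2.5 kcal/mol for the gap by which the oxazol-2-yl member would lie below the other, both barriers taken in electronic energy above the separated molecules at ωB97M-V/def2-TZVP//B3LYP-D3(BJ)/def2-SVP in the gas phase, came out 5.0 kcal/mol too large. The barrier in electronic energy above the separated molecules at ωB97M-V/def2-TZVP//B3LYP-D3(BJ)/def2-SVP in the gas phase of the oxazol-2-yl member lies 2.5 kcal/mol above that of the 1,3-dioxolan-2-yl member. The barrier in electronic energy above the separated molecules at B3LYP-D3(BJ)/def2-SVP in the gas phase for the 1,3-dioxolan-2-yl member, 10.3 kcal/mol, is lower than that for the oxazol-2-yl member, 14.6 kcal/mol.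

Now the transition states, one bond at a time. The group stands on C1, and the new bond at that atom is C3-C1. Bond orders are Wiberg bond orders in the IAO basis, at B3LYP-D3(BJ)/def2-SVP. The two members are about the same in the mean share of their change in bond order that the two forming bonds have made and the share of its change in bond order that C3-C1 has made, all at the transition state.

The opposite end of the new ring joins O6, the oxygen on C1, to C8. The share of its change in bond order that C8-O6 has made at the transition state of the 1,3-dioxolan-2-yl member, 35%, is smaller than that at the transition state of the oxazol-2-yl member, 47%. Within each member, the two forming bonds can be set against each other. At the transition state of the 1,3-dioxolan-2-yl member, C3-C1 is further along than C8-O6, and at the transition state of the oxazol-2-yl member, C3-C1 and C8-O6 are about equally far along. The evenness of the two bonds has its own measure, the synchronicity. The synchronicity at the transition state of the 1,3-dioxolan-2-yl member, 0.81, is smaller than that at the transition state of the oxazol-2-yl member, 0.99. On the position along the path, the transition state is central in both members.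

The step ends in the bridged products `Cl[C@]12C=C[C@H](C1)O[C@@H]2C1OCCO1` and `Cl[C@@]12C=C[C@@H](C1)O[C@H]2c1ncco1`. The reaction energy in electronic energy between the separate, relaxed molecules of the two sides at ωB97M-V/def2-TZVP//B3LYP-D3(BJ)/def2-SVP in the gas phase for the 1,3-dioxolan-2-yl member, -16.9 kcal/mol, is lower than that for the oxazol-2-yl member, -13.1 kcal/mol.

Does the progress of C8-O6 at the transition state go along with the barrier here?

In this pair the lower barrier in electronic energy above the separated molecules at ωB97M-V/def2-TZVP//B3LYP-D3(BJ)/def2-SVP in the gas phase goes with the smaller share of its change in bond order that C8-O6 has made at the transition state.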